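The bonds to be made and broken can be read off the scheme: `CC(C)(C)[CH:1]=[C:9]=O.CC(F)=[C:4]=[O:7]>>C/C(F)=[C:4]1/[C@H:1](C(C)(C)C)[C:9](=O)[O:7]1`. C1-C4 and C9-O7 are the two bonds to be made. Nothing comes apart outright, but C1-C9 drops to a single bond and C4-O7 drops to a single bond.

Each partner is a ketene: a carbon-carbon double bond and a carbon-oxygen double bond sharing one central carbon. In `CC(C)(C)[CH:1]=[C:9]=O`, the end carbon C1 carries a tert-butyl group and a hydrogen, and C9 is the central carbon. In `CC(F)=[C:4]=[O:7]`, the end carbon carries a methyl group and a fluorine, C4 is the central carbon, and O7 is its oxygen.

The two ketenes do different jobs. The one with the tert-butyl group uses its carbon-carbon double bond, C1-C9, and the oxygen on C9 stays on as a carbonyl oxygen. The one with the fluorine uses its carbon-oxygen double bond, C4-O7, and the double bond from C4 to the carbon bearing methyl and fluorine stays in place.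

Now walk round the product, `C/C(F)=[C:4]1\[O:7][C:9](=O)[C@H:1]1C(C)(C)C`. The ring runs C1, C4, O7, C9 and back to C1, so it is a four-membered lactone. C9 is the carbonyl carbon of that ring, bonded to C1, O7 and its own oxygen. C4 is a ring carbon with an exocyclic double bond. C1 carries four different groups, hydrogen, tert-butyl, C4 and C9, and so it is a stereocentre. Every atom of both partners ends up in this one product, which makes the step a clean crossed ketene dimerisation with nothing thrown away.

One saddle point separates the pair of ketenes from the product, and the practical question is the height of the barrier.

Energies are electronic, at B3LYP-D3(BJ)/def2-SVP; the barrier is counted from the complex of the two partners; each number in a solvent rests on single points at the gas-phase geometries and is set against the gas phase; 0.5 kcal/mol or less counts as about the same.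

For this step the calculation finds a barrier of 13.3 kcal/mol in the gas phase.

For acetonitrile, the conductor-like model lowers the barrier by 5.6 kcal/mol; SMD lowers it by 5.1 kcal/mol.

For toluene, the conductor-like model lowers the barrier by 3.0 kcal/mol; SMD lowers it by 2.3 kcal/mol.

Acetonitrile leaves the barrier 2.6 kcal/mol below where toluene leaves it, both in the conductor-like model.

Charges are IAO charges.

The labelled atoms are C1 and C9 of the ketene with the tert-butyl group and C4 and O7 of the ketene with the fluorine; at them C1-C4 and C9-O7 form, while C1-C9 drops to a single bond and C4-O7 drops to a single bond.

At the transition state the labelled atoms bear 0.13 e more charge, signs aside, than at the reactant end of the path.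

In every 100 steps computed alike whose labelled atoms bear over 0.10 e more charge, signs aside, at the transition state, acetonitrile in the conductor-like model lowers the barrier in 71, raises it in 9 and leaves it about the same in 20: this step belongs to the 71 with the lower barrier; in SMD acetonitrile lowers this step's barrier.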